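`COC(=O)[CH:6]=[N+:7]=[N-:8].Fc1cccc(C[C:5]#[CH:9])c1`

Five atoms make up the ring in which the bonds change: C6, N7 and N8 from one partner, C5 and C9 from the other. A sceptic trusts no name for that ring until the drawing has been read atom by atom. The reaction as drawn is `COC(=O)[CH:6]=[N+:7]=[N-:8].Fc1cccc(C[C:5]#[CH:9])c1>>COC(=O)[C@@H:6]1[N:7]=[N:8][CH:9]=[C:5]1Cc1cccc(F)c1`.

The step drawn here, read from left to right, is a 1,3-dipolar cycloaddition of a diazo compound to an alkyne.

Check the left side label by label. In the diazo compound the chain runs C6, N7, N8, with N8 at its open end; N7 carries a formal plus charge and N8 a formal minus charge. C6 bears one hydrogen and the ester group. In the alkyne, C5 and C9 share a triple bond; C9 is the terminal carbon with its hydrogen, and C5 bears the methylene link to the fluorinated benzene ring.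

Now check the right side. Two bonds form, C6-C5 and N8-C9. C6-N7 drops to a single bond, and C5-C9, triple on the left, stands as a double bond on the right. Walk around the product: C6 to N7, N7 to N8, N8 to C9, C9 to C5, C5 back to C6, and a ring of five closes. N7 and N8 are neutral there. The drawing names the bonds; distances and energies have to come from the calculation.

For what comes next, unless the sentence names something else, read every energy as electronic energy at B3LYP-D3(BJ)/def2-SVP in the gas phase and every barrier as measured from the complex of the two partners. Here, the bond orders are of Wiberg's kind, in the IAO basis.

What separates C6 from C5, and N8 from C9, at a point close to the start of the stretch? 3% of the way along the stretch of the path in which the bonds change, the electronic energy at B3LYP-D3(BJ)/def2-SVP in the gas phase lies 13.1 kcal/mol above the complex of the two partners; C6-C5 measures 2.61 Å (bond order 0.06), N8-C9 measures 2.50 Å (0.07).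

Where does the transition state lie? 35% of the stretch of the path in which the bonds change lies before the transition state.

Judged by the bond orders of C6-C5 and N8-C9, does it count as early or late? At the transition state the two forming bonds stand, on average, at 29% of their change in bond order; under 40% counts as early and over 60% as late, so it is early; the per cent of the stretch measures something else, the place on the way.

How high is it? The calculation finds a barrier that comes to 22.5 kcal/mol in electronic energy above the complex of the two partners at B3LYP-D3(BJ)/def2-SVP in the gas phase. Beside it stands a barrier that comes to 25.8 kcal/mol in electronic energy above the complex of the two partners at ωB97M-V/def2-TZVP//B3LYP-D3(BJ)/def2-SVP in the gas phase.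

The path runs in one stage.

On the far side of the transition state, what do C6-C5 and N8-C9 measure, and where is the energy? 52% of the way along the stretch of the path in which the bonds change, the electronic energy at B3LYP-D3(BJ)/def2-SVP in the gas phase lies 17.3 kcal/mol above the complex of the two partners; C6-C5 measures 2.06 Å (bond order 0.54), N8-C9 measures 2.03 Å (0.55).

From the point at 52% of that stretch the energy has 55.3 kcal/mol yet to fall to the minimum at the product end of the path. The balance of the step is a reaction energy that comes to -38.0 kcal/mol in electronic energy between the minima at the two ends of the path at B3LYP-D3(BJ)/def2-SVP in the gas phase.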